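What does the barrier of this step do when the calculation changes, and what should I allow for on the next step of its kind?

Let us begin with what stands on and next to the reacting atoms in the reaction as drawn: `[CH3:8][OH:9].C[C@H](Br)[CH:2]=[O:4]>>[CH2:8]=[O:9].C[C@H](Br)[CH2:2][OH:4]`. The step drawn here, read from left to right, is an uncatalysed transfer of two hydrogens from an alcohol to a carbonyl group.

On the left, C8 belongs to methanol, `[CH3:8][OH:9]`: it bears three hydrogens, one of them H8, and a single bond to O9, and O9 bears H9. Nothing else sits on these two atoms. The partner is `C[C@H](Br)[CH:2]=[O:4]`, an aldehyde. Its carbonyl carbon C2 bears one hydrogen and a double bond to O4, and its other neighbour is a carbon that carries a bromine atom, a methyl group and one hydrogen. That neighbouring carbon is a stereocentre, drawn with the same configuration on both sides of the arrow, and none of its bonds is among those that change. O4 carries nothing but its bond to C2.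

Now the bonds, pair by pair. H8 passes from carbon to carbon: H8-C8 breaks and H8-C2 forms. H9 passes from oxygen to oxygen: O9-H9 breaks and H9-O4 forms. Between the heavy atoms, C8-O9 rises to a double bond and C2-O4 drops to a single bond. The carbon-bromine bond takes no part.

The products are formaldehyde, `[CH2:8]=[O:9]`, whose carbon C8 now bears two hydrogens, and the alcohol `C[C@H](Br)[CH2:2][OH:4]`, where C2 now bears two hydrogens and O4 bears the former H9.

On geometries from B3LYP-D3(BJ)/def2-SVP throughout: electronic energies in the gas phase, with barriers from the separated molecules. At B3LYP-D3(BJ)/def2-SVP this step's barrier is 20.9 kcal/mol, at B3LYP-D3(BJ)/def2-TZVP 25.4 kcal/mol: a move by +4.5 kcal/mol. Eight of ten of the 123 steps of its class computed alike show a move between +4.4 kcal/mol and +6.3 kcal/mol, with a median of +5.5 kcal/mol: this step lies inside that span. Add the class's median to a barrier at B3LYP-D3(BJ)/def2-SVP: in eight of ten or more of these steps the sum lay within 1.1 kcal/mol of the barrier at B3LYP-D3(BJ)/def2-TZVP; on a next step of the class allow for as much. This step's own sum, 26.4 kcal/mol, misses its barrier at B3LYP-D3(BJ)/def2-TZVP by 1.0 kcal/mol: within the allowance; without the median added the miss is 4.5 kcal/mol; this step is itself among the 123 steps counted.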